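The first thing I look at is what hangs on the reacting atoms in `CC(=O)/[CH:9]=[N+:6](/C)[O-:3].C[C:1](C1CC1)=[CH2:2]>>CC(=O)[C@H:9]1[N:6](C)[O:3][C@@:1](C)(C2CC2)[CH2:2]1`. C9 carries an acetyl group and a hydrogen, and it is double-bonded to N6, which also carries a methyl group and O3. The formal plus charge sits on N6 and the formal minus charge on O3. On the other partner, C1 carries a methyl group and a cyclopropyl ring, while C2 is a bare methylene end. As drawn, from left to right, this step is a 1,3-dipolar cycloaddition of a nitrone to an alkene. C9-C2 forms and O3-C1 forms, so a five-membered ring closes. C9-N6 and C2-C1 each drop to a single bond.

The forecaster reasoned that the acetyl group on C9 activated the dipole. The forecaster thought that the methyl and cyclopropyl groups on C1 made the alkene nucleophilic. That match should hold the barrier down, and the quaternary carbon forming at C1 should push it up. The forecaster reasoned that two pi bonds gave way to two sigma bonds in a new five-membered ring. That should make the step strongly favourable, but the lost conjugation of the acetyl group and the new quaternary carbon should trim the gain.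

Now for the energies. Unless the sentence names something else, read every energy as electronic energy at ωB97M-V/def2-TZVP on geometries from B3LYP-D3(BJ)/def2-SVP in the gas phase and every barrier as measured from the separated molecules. The saddle point here is the endo one, with the acetyl carbonyl group s-trans to the C9-N6 double bond and the reacting atoms in a ring of five. The calculation puts the climb to it at a 12.2 kcal/mol barrier in electronic energy above the separated molecules at ωB97M-V/def2-TZVP//B3LYP-D3(BJ)/def2-SVP in the gas phase. The blind forecast of 14.0 kcal/mol for the barrier in electronic energy above the separated molecules at ωB97M-V/def2-TZVP//B3LYP-D3(BJ)/def2-SVP in the gas phase proved 1.8 kcal/mol too high, which counts as a hit.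

The same saddle point carries other numbers as well. The first correction gives a 13.2 kcal/mol barrier in electronic energy with zero-point energy above the separated molecules at ωB97M-V/def2-TZVP//B3LYP-D3(BJ)/def2-SVP in the gas phase. After that I read a 12.7 kcal/mol barrier in enthalpy above the separated molecules at ωB97M-V/def2-TZVP//B3LYP-D3(BJ)/def2-SVP in the gas phase. Next comes a 26.8 kcal/mol barrier in free energy (harmonic, 1 atm) above the separated molecules at ωB97M-V/def2-TZVP//B3LYP-D3(BJ)/def2-SVP in the gas phase.

The treatment of low modes after Grimme gives each vibration an entropy between that of a harmonic oscillator and that of a free rotor, closer to the rotor the softer the vibration, while zero-point energy and enthalpy stay harmonic. This treatment gives a 27.2 kcal/mol barrier in free energy (low modes after Grimme, 1 atm) above the separated molecules at ωB97M-V/def2-TZVP//B3LYP-D3(BJ)/def2-SVP in the gas phase.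

The standard state is the last thing to change. On the molar standard state, the harmonic treatment gives a 24.9 kcal/mol barrier in free energy (harmonic, 1 M) above the separated molecules at ωB97M-V/def2-TZVP//B3LYP-D3(BJ)/def2-SVP in the gas phase. With the low modes after Grimme, the step shows a 25.3 kcal/mol barrier in free energy (low modes after Grimme, 1 M) above the separated molecules at ωB97M-V/def2-TZVP//B3LYP-D3(BJ)/def2-SVP in the gas phase.

That leaves where the step leads. The path ends with a reaction energy of -27.8 kcal/mol in electronic energy between the minima at the two ends of the path at ωB97M-V/def2-TZVP//B3LYP-D3(BJ)/def2-SVP in the gas phase. The same minima show a reaction energy of -19.9 kcal/mol in electronic energy between the minima at the two ends of the path at B3LYP-D3(BJ)/def2-SVP in the gas phase. The two sides have a reaction energy of -34.8 kcal/mol in electronic energy between the separate, relaxed molecules of the two sides at ωB97M-V/def2-TZVP//B3LYP-D3(BJ)/def2-SVP in the gas phase. The blind forecast of -30.0 kcal/mol for the reaction energy in electronic energy between the separate, relaxed molecules of the two sides at ωB97M-V/def2-TZVP//B3LYP-D3(BJ)/def2-SVP in the gas phase proved 4.8 kcal/mol too high.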